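Which bonds have to be made and broken in `Cl[C:5]#[CH:4].C[BH:6]C>>C[B:6](C)[C:5](Cl)=[CH2:4]`? C5-B6 and C4-H6 form, and B6-H6 breaks. As drawn, from left to right, this step is a hydroboration of an alkyne by a free monomeric borane, boron and hydrogen adding to one side over four centres. Now look at what you start from. `Cl[C:5]#[CH:4]` is an alkyne: C5 and C4 share the triple bond, C5 carries the chlorine atom, and C4 carries one hydrogen. Its partner `C[BH:6]C` is dimethylborane: B6 carries two methyl groups and H6, three groups on boron. Which end of the triple bond takes the boron? As drawn, it is C5, the carbon with the chlorine, and H6 goes to C4. And what is new in `[CH2:4]=[C:5](Cl)[B:6](C)C`? C5 now bears both chlorine and boron, C4 bears two hydrogens, and C5-C4 drops to a double bond. Both barriers are electronic energies in the gas phase, counted from the separated molecules, on geometries from B3LYP-D3(BJ)/def2-SVP. From B3LYP-D3(BJ)/def2-SVP to B3LYP-D3(BJ)/def2-TZVP this step's barrier goes from 2.4 kcal/mol to 6.0 kcal/mol: by +3.6 kcal/mol. For that change the class's median is +4.1 kcal/mol over 67 steps computed alike; eight of ten lie between +3.5 kcal/mol and +5.6 kcal/mol; this step lies inside that span. Take the barrier at B3LYP-D3(BJ)/def2-SVP of a next step computed alike and add the median of its class; the barrier at B3LYP-D3(BJ)/def2-TZVP should lie within 1.5 kcal/mol of that: the sum lay that near in eight of ten or more of the steps counted. This step's own barriers, 2.4 kcal/mol at B3LYP-D3(BJ)/def2-SVP and 6.0 kcal/mol at B3LYP-D3(BJ)/def2-TZVP, differ by 3.6 kcal/mol; adding the median gives 6.5 kcal/mol and leaves 0.5 kcal/mol: within the allowance. This step is one of the 67 steps counted.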